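The bonds to be made and broken stand in `CO[C:9]([O:7][C@@H:2](C1CC1)[CH:5]=[CH2:4])=[CH2:6]>>CO[C:9](=[O:7])[CH2:6][CH2:4]/[CH:5]=[CH:2]/C1CC1`: C6-C4 forms between two methylene ends, and O7-C2 breaks. The reactant is an ether in which O7 links C2 to C9. C9 is a vinyl carbon that carries a methoxy group beside O7, and its double bond runs to the methylene end C6. C2 is a stereocentre bearing one hydrogen, a cyclopropyl group and C5, and C5 is joined by a double bond to the methylene end C4. At the transition state the reacting atoms C2, C5, C4, C6, C9 and O7 form a ring of six atoms, in a boat shape. C9-O7 rises to a double bond while C6-C9 drops to a single bond. On the allyl side, C2-C5 rises to a double bond and C5-C4 drops to a single bond. The product is a methyl ester: C9 now bears O7 as its carbonyl oxygen, C6 and C4 are now a two-carbon link between C9 and C5, and the new double bond at C2 has the (E) form. For this reaction's class there is a card (the numbers of one class's reactions, counted together), made from 42 reactions that we computed ourselves; as drawn, each is a Claisen-type [3,3]-sigmatropic rearrangement of an allyl vinyl or allyl aryl ether, sulfide or amine; all of them start from an allyl vinyl ether with a group on its oxygen-bearing allyl carbon and a methoxy or dimethylamino group on its oxygen-bearing vinyl carbon; of each the card counts the path that passes through a boat-shaped saddle point and forms the new stereogenic double bond in the (E) form. A barrier counts from the minimum at the reactant end of the path; all energies are electronic, at ωB97M-V/def2-TZVP//B3LYP-D3(BJ)/def2-SVP in the gas phase. The barriers on the card centre on a median of 22.8 kcal/mol and, for eight of ten, stay between 18.3 kcal/mol and 24.9 kcal/mol. How far the median of the others carries as an estimate, the members show: left out in turn and given it, they are missed by 2.0 kcal/mol on the mean; for 60% of them it lies within two kcal/mol. For this reaction the estimate, the median of the other members, is 22.8 kcal/mol. For this reaction the calculation gives a barrier of 23.5 kcal/mol. That lies inside the span of the card's middle eight tenths. The estimate missed by 0.7 kcal/mol, too low; that is smaller than the card's mean error of 2.0 kcal/mol. At the saddle point, for C6-C4 eight of ten of the card's reactions have 2.50 Å to 2.76 Å, the card estimates 2.60 Å, and the calculation gives 2.68 Å; for O7-C2 eight of ten of the card's reactions have 1.86 Å to 1.93 Å, the card estimates 1.88 Å, and the calculation gives 1.90 Å.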